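Start with the two alkenes as drawn, `[CH2:9]=[C:2](C)CO` and `[CH2:9]=[C:2](C)[N+](=O)[O-]`. Each has a terminal methylene carbon, C9, double-bonded to C2. C2 carries a methyl group and one other group: hydroxymethyl in one member, nitro in the other. The partner in both is diazomethane, `[CH2:4]=[N+:8]=[N-:7]`, with C4 at its carbon end and N7 at its terminal nitrogen. What has to happen? C4-C9 forms, N7-C2 forms, and C9-C2 and C4-N8 each drop to a single bond. The drawn product of the hydroxymethyl member, `C[C@@:2]1(CO)[CH2:9][CH2:4][N:8]=[N:7]1`, holds a ring of five atoms, and the nitro member closes the same ring. Where does the change sit? Directly on C2, an atom that gains a bond.

What would you expect from these structures alone? The forecaster pictured diazomethane as a nucleophilic dipole whose carbon end would attack the alkene's electrophilic end. The forecaster reasoned that the dipole's highest occupied orbital would interact mainly with the alkene's lowest unoccupied orbital. The forecaster argued that a nitro group would lower that orbital and strengthen the interaction. The forecaster judged that the hydroxymethyl group would leave the alkene essentially unactivated. The forecaster expected the nitro member to have the lower barrier and guessed a figure for the gap.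

What follows is electronic energy at ωB97M-V/def2-TZVP on geometries from B3LYP-D3(BJ)/def2-SVP in the gas phase wherever nothing else is named, with each barrier counted from the separated molecules. The blind forecast that the nitro member would have the lower barrier holds: the barrier in electronic energy above the separated molecules at ωB97M-V/def2-TZVP//B3LYP-D3(BJ)/def2-SVP in the gas phase for the hydroxymethyl member, 17.3 kcal/mol, is higher than that for the nitro member, 9.4 kcal/mol. On the size of the gap, the blind forecast of 5.0 kcal/mol for the gap by which the nitro member would lie below the other, both barriers taken in electronic energy above the separated molecules at ωB97M-V/def2-TZVP//B3LYP-D3(BJ)/def2-SVP in the gas phase, came out 2.9 kcal/mol too small. From one member to the other, the barrier in electronic energy above the separated molecules at ωB97M-V/def2-TZVP//B3LYP-D3(BJ)/def2-SVP in the gas phase of the hydroxymethyl member lies 7.9 kcal/mol above that of the nitro member.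

Now open each transition state. The bond orders are of Wiberg's kind, in the IAO basis, at B3LYP-D3(BJ)/def2-SVP. Which bond do you ask about? N7-C2, the new bond at the carbon that carries the changed group. The share of its change in bond order that N7-C2 has made at the transition state of the nitro member, 20%, is smaller than that at the transition state of the hydroxymethyl member, 27%. Then turn to C4-C9 at the other end of the forming ring. The two members are about the same in the mean share of their change in bond order that the two forming bonds have made and the share of its change in bond order that C4-C9 has made, all at the transition state. Inside the nitro member, C4-C9 is further along than N7-C2 at the transition state of the nitro member. How evenly do the two forming bonds change? The synchronicity at the transition state of the hydroxymethyl member, 0.86, is larger than that at the transition state of the nitro member, 0.67. And where on the path do these saddle points stand? For position, the transition state is early in both members.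

Where does the step end? In the calculation, the reaction energy in electronic energy between the separate, relaxed molecules of the two sides at ωB97M-V/def2-TZVP//B3LYP-D3(BJ)/def2-SVP in the gas phase for the nitro member, -39.2 kcal/mol, is higher than that for the hydroxymethyl member, -41.8 kcal/mol. Now compare a second pair of barriers: the barrier in electronic energy above the separated molecules at B3LYP-D3(BJ)/def2-SVP in the gas phase for the hydroxymethyl member, 13.0 kcal/mol, is higher than that for the nitro member, 5.6 kcal/mol.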